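`[BH3-:9][NH3+:5].C[C:6](C)=[N:2]c1ccc(C#N)cc1>>[BH2:9][NH2:5].C[CH:6](C)[NH:2]c1ccc(C#N)cc1`

`[BH3-:9][NH3+:5].C[C:6](C)=[N:2]c1c(F)c(F)c(F)c(F)c1F>>[BH2:9][NH2:5].C[CH:6](C)[NH:2]c1c(F)c(F)c(F)c(F)c1F`

The two reactions drawn here belong to one class: read from left to right, each is a transfer of two hydrogens from an amine borane to an imine.

The single change between the two structures is the aryl group on N2. In the 4-cyanophenyl member, N2 bears a benzene ring with a cyano group on the ring carbon opposite the one bound to N2. In the pentafluorophenyl member, N2 bears a benzene ring in which each of the other five carbons carries a fluorine. The changed group thus stands directly on a reacting atom, one that gains a bond to hydrogen, while the cyano group and the fluorines lie further off on the ring.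

Everything else in the drawing is common to both members. The amine borane has B9 joined to N5, with a formal negative charge on boron and a formal positive charge on nitrogen; B9 carries H9 and two other hydrogens, and N5 carries H5 and two other hydrogens. In the imine, C6 bears two methyl groups and is double-bonded to N2. Two bonds break, B9-H9 and H5-N5, and two bonds form, H9-C6 and H5-N2. C6-N2 drops to a single bond. One product is a neutral boron-nitrogen molecule in which B9 and N5 remain joined, each with two hydrogens. The other is a secondary amine: C6 holds two methyl groups and the former H9, and N2 holds the former H5 and the aryl group of its member.

Two barriers that lie 1.0 kcal/mol or less apart count as too close to call; a barrier means, for both members, the height above the separated molecules; the numbers compared are electronic energies in the gas phase; the energies at both levels rest on the geometries optimised at B3LYP-D3(BJ)/def2-SVP.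

At M06-2X/def2-TZVP one finds a barrier of 12.6 kcal/mol for the 4-cyanophenyl member and of 9.4 kcal/mol for the pentafluorophenyl member, a gap of 3.2 kcal/mol with the pentafluorophenyl member as the lower.

For the 4-cyanophenyl member the barrier at ωB97M-V/def2-TZVP is 14.7 kcal/mol, for the pentafluorophenyl member it is 11.2 kcal/mol: the two lie 3.5 kcal/mol apart, and the pentafluorophenyl member has the lower barrier.

Set against M06-2X/def2-TZVP, ωB97M-V/def2-TZVP moves the 4-cyanophenyl member's barrier by +2.1 kcal/mol and the pentafluorophenyl member's by +1.8 kcal/mol; the gap, the pentafluorophenyl member's barrier less the 4-cyanophenyl member's, goes from -3.2 kcal/mol to -3.5 kcal/mol: a move of 0.3 kcal/mol.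

Taking the counted pairs of the class together, 148 pairs of 122 reactions, 1.8 kcal/mol is the median size of a barrier's move and 0.3 kcal/mol that of a gap's; eight of ten gaps move by 0.6 kcal/mol or less; counted over the 90 pairs whose gap is called at M06-2X/def2-TZVP: the same order at ωB97M-V/def2-TZVP in 80, the other order in none, too close to call in 10; the count takes in this pair too.

If a further pair of this class is in question, the gap at ωB97M-V/def2-TZVP is estimated as the gap at M06-2X/def2-TZVP, plus or minus 0.6 kcal/mol in eight cases of ten; the barriers themselves move at least twice as far: 1.8 kcal/mol in the median against 0.3 kcal/mol; what is counted is what the change of level does to a pair's gap, not the error of either level.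

The gap of this pair moves by 0.3 kcal/mol, which lies within the 0.6 kcal/mol that covers eight cases of ten; the pair's order holds: the pentafluorophenyl member has the lower barrier at M06-2X/def2-TZVP and at ωB97M-V/def2-TZVP.

How often such an estimate holds was counted on some computed cases of the class; for further cases it may hold less often.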